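In `CC(=O)/[CH:7]=[N+:6](/C)[O-:2].CS[C:4]#[CH:5]>>CS[C:4]1=[CH:5][C@@H:7](C(C)=O)[N:6](C)[O:2]1`, substituents sit directly on the reacting atoms: C7 bears an acetyl group and a hydrogen, N6 carries a methyl group and a formal positive charge, and O2 carries a formal negative charge. On the other partner, C4 bears a methylthio group, whereas the terminal carbon C5 bears a hydrogen. The step drawn here, read from left to right, is a 1,3-dipolar cycloaddition of a nitrone to an alkyne. Two bonds must form, C7-C5 and O2-C4. C7-N6 drops to a single bond, and C5-C4 drops to a double bond. The product holds a five-membered ring in which oxygen and nitrogen are neighbours.

From the structures alone, the acetyl group should make C7 electrophilic. The forecaster reasoned that the methylthio group should build nucleophilic character at C5. The forecaster expected a barrier below that of an unactivated nitrone with a plain alkyne, since it judged the two partners electronically complementary. The forecaster expected the product to lie below the reactants. It reasoned that giving up the triple bond and the nitrone pi system for two new bonds should release energy, and that lost conjugation of the acetyl group should offset part of it.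

The setting, unless another is named: electronic energy, ωB97M-V/def2-TZVP//B3LYP-D3(BJ)/def2-SVP, the gas phase, with a barrier measured from the separated molecules. For the climb to the saddle point, the calculation finds a barrier of 10.6 kcal/mol in electronic energy above the separated molecules at ωB97M-V/def2-TZVP//B3LYP-D3(BJ)/def2-SVP in the gas phase. As for the height of that saddle point, the blind forecast of 15.5 kcal/mol for the barrier in electronic energy above the separated molecules at ωB97M-V/def2-TZVP//B3LYP-D3(BJ)/def2-SVP in the gas phase turned out 4.9 kcal/mol too high.

The same saddle point carries other numbers in other kinds of energy. The first correction brings a barrier of 11.4 kcal/mol in electronic energy with zero-point energy above the separated molecules at ωB97M-V/def2-TZVP//B3LYP-D3(BJ)/def2-SVP in the gas phase. Next in line stands a barrier of 11.0 kcal/mol in enthalpy above the separated molecules at ωB97M-V/def2-TZVP//B3LYP-D3(BJ)/def2-SVP in the gas phase. The step to free energy yields a barrier of 24.0 kcal/mol in free energy (harmonic, 1 atm) above the separated molecules at ωB97M-V/def2-TZVP//B3LYP-D3(BJ)/def2-SVP in the gas phase. At B3LYP-D3(BJ)/def2-SVP in the gas phase, free energy (harmonic, 1 atm) in place of electronic energy raises the barrier, counted from the separated molecules, by 13.4 kcal/mol. A separate treatment of the low modes leads to a barrier of 24.6 kcal/mol in free energy (low modes after Grimme, 1 atm) above the separated molecules at ωB97M-V/def2-TZVP//B3LYP-D3(BJ)/def2-SVP in the gas phase.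

The standard state of a free energy for dissolved molecules is the reference concentration to which every species is referred, a molar concentration in place of a fixed gas pressure. On that footing the climb comes to a barrier of 22.1 kcal/mol in free energy (harmonic, 1 M) above the separated molecules at ωB97M-V/def2-TZVP//B3LYP-D3(BJ)/def2-SVP in the gas phase. The corresponding entry for the low modes is a barrier of 22.7 kcal/mol in free energy (low modes after Grimme, 1 M) above the separated molecules at ωB97M-V/def2-TZVP//B3LYP-D3(BJ)/def2-SVP in the gas phase.

The remaining question concerns the level of theory, with the geometries held fixed. On the geometries optimised at B3LYP-D3(BJ)/def2-SVP, the saddle point's and those of the minima on both sides, the barrier in electronic energy above the separated molecules in the gas phase comes to 5.4 kcal/mol at B3LYP-D3(BJ)/def2-SVP, 9.9 kcal/mol at B3LYP-D3(BJ)/def2-TZVP, 4.0 kcal/mol at PBE0-D3(BJ)/def2-SVP and 10.6 kcal/mol at ωB97M-V/def2-TZVP. On the basis set, with B3LYP-D3(BJ)/def2-SVP as the reference, B3LYP-D3(BJ)/def2-TZVP//B3LYP-D3(BJ)/def2-SVP gives a barrier, counted from the separated molecules, that is 4.5 kcal/mol higher, in electronic energy in the gas phase. On the functional, with B3LYP-D3(BJ)/def2-SVP as the reference, PBE0-D3(BJ)/def2-SVP//B3LYP-D3(BJ)/def2-SVP gives a barrier, counted from the separated molecules, that is 1.4 kcal/mol lower, in electronic energy in the gas phase.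

The step ends far from where it began in energy terms, and three numbers describe that end. The path closes with a -44.9 kcal/mol reaction energy in electronic energy between the minima at the two ends of the path at ωB97M-V/def2-TZVP//B3LYP-D3(BJ)/def2-SVP in the gas phase. The reference level has a -39.1 kcal/mol reaction energy in electronic energy between the minima at the two ends of the path at B3LYP-D3(BJ)/def2-SVP in the gas phase. The separated molecules show a -50.9 kcal/mol reaction energy in electronic energy between the separate, relaxed molecules of the two sides at ωB97M-V/def2-TZVP//B3LYP-D3(BJ)/def2-SVP in the gas phase. The blind forecast of -39.0 kcal/mol for the reaction energy in electronic energy between the separate, relaxed molecules of the two sides at ωB97M-V/def2-TZVP//B3LYP-D3(BJ)/def2-SVP in the gas phase turned out 11.9 kcal/mol too high.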